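`COc1ccc([C:5](=[O:6])[CH2:7][B:4](C)C)cc1`

B4-O6 has to be made and B4-C7 has to be broken in `COc1ccc([C:5](=[O:6])[CH2:7][B:4](C)C)cc1>>COc1ccc([C:5]([O:6][B:4](C)C)=[CH2:7])cc1`. As drawn, from left to right, this step is a 1,3-shift of boron from carbon to oxygen in an alpha-boryl ketone. On the left, B4 carries two methyl groups and is bonded to C7, a methylene carbon attached to the carbonyl carbon C5. C5 also bears a six-membered benzene ring with a methoxy group, and this part is drawn alike on both sides. On the right, B4 is bonded to O6 and C7 is a methylene end. C5-O6 drops to a single bond, and C7-C5 rises to a double bond.

The saddle point connecting these structures and the minima on both sides were optimised at B3LYP-D3(BJ)/def2-SVP. Every other level named below is a single point on those structures. How high is the barrier to carrying B4 from C7 to O6? How far does that number differ from level to level, and what reaction energy does each level assign to the two sides?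

What follows is electronic energy at B3LYP-D3(BJ)/def2-SVP in the gas phase wherever nothing else is named, with each barrier counted from the reactant at its lowest located minimum. The calculation puts the step at a barrier of 8.3 kcal/mol in electronic energy above the reactant at its lowest located minimum at B3LYP-D3(BJ)/def2-SVP in the gas phase. For the two sides it finds a reaction energy in electronic energy between the separate, relaxed molecules of the two sides at B3LYP-D3(BJ)/def2-SVP in the gas phase that comes to -15.9 kcal/mol.

The next two levels share one functional and use two different basis sets. The first of them assigns the step a barrier of 8.5 kcal/mol in electronic energy above the reactant at its lowest located minimum at M06-2X/6-311+G(d,p)//B3LYP-D3(BJ)/def2-SVP in the gas phase. The two sides then stand at a reaction energy in electronic energy between the separate, relaxed molecules of the two sides at M06-2X/6-311+G(d,p)//B3LYP-D3(BJ)/def2-SVP in the gas phase that comes to -15.5 kcal/mol. In terms of the shift, going from B3LYP-D3(BJ)/def2-SVP to M06-2X/6-311+G(d,p)//B3LYP-D3(BJ)/def2-SVP, in electronic energy in the gas phase, moves the barrier, counted from the reactant at its lowest located minimum, by 0.2 kcal/mol, which counts as about the same.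

The second basis set brings a barrier of 5.8 kcal/mol in electronic energy above the reactant at its lowest located minimum at M06-2X/6-31G(d)//B3LYP-D3(BJ)/def2-SVP in the gas phase. Its value for the two sides is a reaction energy in electronic energy between the separate, relaxed molecules of the two sides at M06-2X/6-31G(d)//B3LYP-D3(BJ)/def2-SVP in the gas phase that comes to -17.1 kcal/mol. For this pair of levels, going from B3LYP-D3(BJ)/def2-SVP to M06-2X/6-31G(d)//B3LYP-D3(BJ)/def2-SVP, in electronic energy in the gas phase, lowers the barrier, counted from the reactant at its lowest located minimum, by 2.5 kcal/mol.

Another functional comes next, on the basis set of the geometry itself. Here the step has a barrier of 6.1 kcal/mol in electronic energy above the reactant at its lowest located minimum at PBE0-D3(BJ)/def2-SVP//B3LYP-D3(BJ)/def2-SVP in the gas phase. The two sides come out with a reaction energy in electronic energy between the separate, relaxed molecules of the two sides at PBE0-D3(BJ)/def2-SVP//B3LYP-D3(BJ)/def2-SVP in the gas phase that comes to -13.9 kcal/mol. As a shift, going from B3LYP-D3(BJ)/def2-SVP to PBE0-D3(BJ)/def2-SVP//B3LYP-D3(BJ)/def2-SVP, in electronic energy in the gas phase, lowers the barrier, counted from the reactant at its lowest located minimum, by 2.2 kcal/mol.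

Two levels remain, each with a functional and a basis set of its own. The first yields a barrier of 7.5 kcal/mol in electronic energy above the reactant at its lowest located minimum at ωB97M-V/def2-TZVP//B3LYP-D3(BJ)/def2-SVP in the gas phase. Beside it stands a reaction energy in electronic energy between the separate, relaxed molecules of the two sides at ωB97M-V/def2-TZVP//B3LYP-D3(BJ)/def2-SVP in the gas phase that comes to -14.8 kcal/mol. Its shift is stated plainly: going from B3LYP-D3(BJ)/def2-SVP to ωB97M-V/def2-TZVP//B3LYP-D3(BJ)/def2-SVP, in electronic energy in the gas phase, moves the barrier, counted from the reactant at its lowest located minimum, by 0.8 kcal/mol, which counts as about the same.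

The final level yields a barrier of 11.8 kcal/mol in electronic energy above the reactant at its lowest located minimum at ωB97X-D/6-311+G(d,p)//B3LYP-D3(BJ)/def2-SVP in the gas phase. For the two sides, the computed value is a reaction energy in electronic energy between the separate, relaxed molecules of the two sides at ωB97X-D/6-311+G(d,p)//B3LYP-D3(BJ)/def2-SVP in the gas phase that comes to -11.2 kcal/mol. For this last pair, going from B3LYP-D3(BJ)/def2-SVP to ωB97X-D/6-311+G(d,p)//B3LYP-D3(BJ)/def2-SVP, in electronic energy in the gas phase, raises the barrier, counted from the reactant at its lowest located minimum, by 3.4 kcal/mol.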